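The first reactant is `Clc1ccc(/[CH:6]=[S+:4]/[O-:1])cc1`. Its carbon C6 bears one hydrogen and a chlorophenyl ring, and it is double-bonded to S4, which carries the positive formal charge. S4 in turn holds O1, which carries the negative formal charge. The second reactant is `FC(F)(F)[C:8]#[CH:5]`, a triple bond with two unlike ends: C5 bears only a hydrogen, while C8 bears the trifluoromethyl group.

Which new bonds can these two molecules make? C6 and O1 are the two ends that reach the triple bond, and the alkyne can sit either way round. One way is `Clc1ccc(/[CH:6]=[S+:4]/[O-:1])cc1.FC(F)(F)[C:8]#[CH:5]>>FC(F)(F)[C:8]1=[CH:5][C@H:6](c2ccc(Cl)cc2)[S:4][O:1]1`. Here C6-C5 forms and O1-C8 forms, putting the substituted carbon at oxygen. The other way is `Clc1ccc(/[CH:6]=[S+:4]/[O-:1])cc1.FC(F)(F)[C:8]#[CH:5]>>FC(F)(F)[C:8]1=[CH:5][O:1][S:4][C@@H:6]1c1ccc(Cl)cc1`. Here C6-C8 forms and O1-C5 forms, putting the substituted carbon at carbon. In both, C6-S4 drops to a single bond, and the product is a five-membered ring of C6, S4, O1 and the two alkyne carbons. The drawn products keep C5 and C8 joined by a double bond.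

Which of the two should have the lower barrier? The forecaster reasoned that the trifluoromethyl group would polarize the triple bond and leave C5 as the electrophilic end. It reasoned that C6 would hold the larger share of donor character and that O1 would be a harder end. The forecaster expected that the best electronic pairing would be C6 with C5, leaving O1 to close on C8. It argued that C6 meeting C8 would press two substituted centres against one another, whereas the small oxygen end should approach C8 with ease. The forecaster expected that the substituted carbon at oxygen path would have the lower barrier. It reasoned that the dipole would be weakly polarized and the alkyne small, and it guessed a figure for the gap between the two barriers.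

Barriers are counted from the separated molecules; unless something else is named they are given in electronic energy, in the gas phase, at ωB97M-V/def2-TZVP//B3LYP-D3(BJ)/def2-SVP. On the order of the two paths, the blind forecast that the substituted carbon at oxygen path would have the lower barrier does not hold: the barrier in electronic energy above the separated molecules at ωB97M-V/def2-TZVP//B3LYP-D3(BJ)/def2-SVP in the gas phase on the substituted carbon at carbon path, 14.4 kcal/mol, is lower than that on the substituted carbon at oxygen path, 17.0 kcal/mol. The blind forecast of 2.5 kcal/mol for the gap by which the substituted carbon at oxygen path would lie below the other, both barriers taken in electronic energy above the separated molecules at ωB97M-V/def2-TZVP//B3LYP-D3(BJ)/def2-SVP in the gas phase, came out 5.1 kcal/mol too large.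

The substituted carbon at carbon path is favoured over the substituted carbon at oxygen path, of the paths computed, and the barrier in electronic energy above the separated molecules at ωB97M-V/def2-TZVP//B3LYP-D3(BJ)/def2-SVP in the gas phase of the substituted carbon at oxygen path lies 2.6 kcal/mol above that of the substituted carbon at carbon path.

Bond orders are Wiberg bond orders in the IAO basis and charges are IAO charges, at B3LYP-D3(BJ)/def2-SVP. How far have the new bonds come at the two saddle points? At each transition state the reacting atoms form a ring of five atoms. The transition state is early in both paths. C6-C5 has covered 31% of the way to its product bond order at the transition state of the substituted carbon at oxygen path, and O1-C8 has covered 27% of the way to its product bond order. Turning to the other path, C6-C8 has covered 26% of the way to its product bond order at the transition state of the substituted carbon at carbon path, and O1-C5 has covered 30% of the way to its product bond order. O1-C5 and C6-C8 are about equally far along at the transition state of the substituted carbon at carbon path.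

And the charges on the atoms of the reactants' two ends? The two paths are about the same in the charge on C6 and the charge on O1, all at the transition state. The two carbons of the former triple bond are the next question. At these atoms the calculation has C5 with a charge of -0.21 e at the transition state of the substituted carbon at oxygen path and C8 with a charge of -0.02 e. Across the fork stand C8 with a charge of -0.17 e at the transition state of the substituted carbon at carbon path and C5 with a charge of -0.06 e.

What remains is the energy of the two rings, `FC(F)(F)C1=C[C@H](c2ccc(Cl)cc2)SO1` and `FC(F)(F)C1=COS[C@@H]1c1ccc(Cl)cc1`. For these products, the reaction energy in electronic energy between the separate, relaxed molecules of the two sides at ωB97M-V/def2-TZVP//B3LYP-D3(BJ)/def2-SVP in the gas phase on the substituted carbon at carbon path, -59.5 kcal/mol, is lower than that on the substituted carbon at oxygen path, -56.2 kcal/mol. For a second reading of the two barriers, the barrier in electronic energy above the separated molecules at B3LYP-D3(BJ)/def2-SVP in the gas phase on the substituted carbon at carbon path, 4.4 kcal/mol, is lower than that on the substituted carbon at oxygen path, 8.3 kcal/mol.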